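Two methyl groups and a sulfur atom sit on one reacting carbon, and an ester group and a methylthio group sit on another: that much can be read straight from the drawing, `C[C:7](C)=[S+:9][O-:4].COC(=O)[C:5](SC)=[CH2:6]>>COC(=O)[C@:5]1(SC)[C:7](C)(C)[S:9][O:4][CH2:6]1`. As drawn, from left to right, this step is a 1,3-dipolar cycloaddition of a sulfine (a thiocarbonyl oxide) to an alkene. In the left-hand molecule, `C[C:7](C)=[S+:9][O-:4]`, C7 carries two methyl groups and a double bond to S9, and S9 carries O4. The drawing puts a positive formal charge on S9 and a negative one on O4. C7 and O4 are the two ends of this unit, and each of them takes up a new bond. The right-hand molecule, `[CH2:6]=[C:5](SC)C(=O)OC`, is a terminal alkene. Its C6 is a methylene end with two hydrogens and no other group. Its C5 holds all the substitution: the methyl ester group, attached through its carbonyl carbon, and the methylthio group, attached through sulfur. C5 and C7 both carry no hydrogen. Two bonds form in this step. C7-C5 forms, joining the carbon with the two methyl groups to the carbon with the ester and methylthio groups. O4-C6 forms, tying the oxygen to the methylene end. C7-S9 drops to a single bond, and C5-C6 drops to a single bond. The product, `COC(=O)[C@@:5]1(SC)[CH2:6][O:4][S:9][C:7]1(C)C`, has a new saturated ring running through C5, C7, S9, O4 and C6, and it carries no formal charges. C5 now bears the ester group, the methylthio group and two ring carbons, and it is drawn as a stereocentre of defined configuration. Gas phase, electronic energies, barriers from the separated molecules; the geometries come from B3LYP-D3(BJ)/def2-SVP. At B3LYP/def2-SVP this step's barrier is 16.7 kcal/mol, at B3LYP-D3(BJ)/def2-SVP 4.9 kcal/mol: a move by -11.8 kcal/mol. The 423 steps of its class computed alike show -10.3 kcal/mol in the median for that change, eight of ten between -12.4 kcal/mol and -8.1 kcal/mol: this step lies inside that span. For a next step of this class computed alike: add the class's median to the barrier at B3LYP/def2-SVP and allow for 2.2 kcal/mol: so near the sum came to the barrier at B3LYP-D3(BJ)/def2-SVP in eight of ten or more of these steps. On this step itself 16.7 kcal/mol with the median added gives 6.4 kcal/mol, 1.5 kcal/mol from the 4.9 kcal/mol at B3LYP-D3(BJ)/def2-SVP: within that allowance. Oxidised sulfur needs a larger basis than def2-SVP. On the same geometries the more reliable ωB97M-V/def2-TZVP gives this step a barrier of 19.0 kcal/mol.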